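In `[BH3-:9][NH3+:3]`, boron B9 and nitrogen N3 are joined directly, each with three hydrogens, and they carry formal charges of opposite sign. H9 is one of the hydrogens on B9, and H3 is one of those on N3. In `C/[N:2]=[CH:8]/c1cccc(F)c1`, imine nitrogen N2 carries a methyl group, while C8 carries one hydrogen and a phenyl ring with a fluorine meta to C8. The reaction as drawn is `[BH3-:9][NH3+:3].C/[N:2]=[CH:8]/c1cccc(F)c1>>[BH2:9][NH2:3].C[NH:2][CH2:8]c1cccc(F)c1`.

As drawn, from left to right, this step is a transfer of two hydrogens from an amine borane to an imine.

H9 moves from B9 to C8, and H3 moves from N3 to N2. B9-H9 and H3-N3 break, H9-C8 and H3-N2 form, and C8-N2 drops to a single bond.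

The forecaster reasoned that the meta fluorine should make C8 somewhat more receptive to the hydride. It also reasoned that the methyl group on N2 should help the proton transfer. Neither effect would be large, so the barrier should lie close to that of the parent aryl imine with this partner. The forecaster thought that the strong boron-hydrogen bond would keep the climb from being small. It also assumed that the boron-nitrogen product would gain only partial stabilisation from its pi interaction. For the whole step, the forecaster reasoned that the carbon-nitrogen double bond would be exchanged for stronger carbon-hydrogen and nitrogen-hydrogen single bonds. Removing hydrogen from the boron partner should be favourable in itself, and adding hydrogen across the imine should be clearly exothermic, so the step should release energy.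

Numbers can now be attached to both questions. The level is ωB97M-V/def2-TZVP//B3LYP-D3(BJ)/def2-SVP in the gas phase and the energies are given in electronic energy, unless something else is named; a barrier is counted from the separated molecules. For the climb to the saddle point, the calculation gives a barrier of 14.0 kcal/mol in electronic energy above the separated molecules at ωB97M-V/def2-TZVP//B3LYP-D3(BJ)/def2-SVP in the gas phase. The blind forecast of 24.0 kcal/mol for the barrier in electronic energy above the separated molecules at ωB97M-V/def2-TZVP//B3LYP-D3(BJ)/def2-SVP in the gas phase came out 10.0 kcal/mol too high.

The same saddle point can be quoted in several ways, and the first variable is the method applied to unchanged geometries. The barrier in electronic energy above the separated molecules in the gas phase, always with the saddle point and the minima on both sides as optimised at B3LYP-D3(BJ)/def2-SVP, comes to 6.9 kcal/mol at B3LYP-D3(BJ)/def2-SVP, 9.5 kcal/mol at B3LYP-D3(BJ)/6-31G(d), 11.3 kcal/mol at M06-2X/6-311+G(d,p), 8.0 kcal/mol at PBE0-D3(BJ)/def2-TZVP and 14.0 kcal/mol at ωB97M-V/def2-TZVP. The shifts below start from the first value in that series. Going from B3LYP-D3(BJ)/def2-SVP to B3LYP-D3(BJ)/6-31G(d)//B3LYP-D3(BJ)/def2-SVP, in electronic energy in the gas phase, raises the barrier, counted from the separated molecules, by 2.6 kcal/mol. Going from B3LYP-D3(BJ)/def2-SVP to PBE0-D3(BJ)/def2-TZVP//B3LYP-D3(BJ)/def2-SVP, in electronic energy in the gas phase, raises the barrier, counted from the separated molecules, by 1.1 kcal/mol. Going from B3LYP-D3(BJ)/def2-SVP to M06-2X/6-311+G(d,p)//B3LYP-D3(BJ)/def2-SVP, in electronic energy in the gas phase, raises the barrier, counted from the separated molecules, by 4.4 kcal/mol.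

A surrounding continuum enters last, with two media and two models for each. Going from the gas phase to a conductor-like polarizable continuum model of toluene at B3LYP-D3(BJ)/def2-SVP, in electronic energy, raises the barrier, counted from the separated molecules, by 5.3 kcal/mol, and going from the gas phase to the SMD (solvation model based on density) continuum model of toluene at B3LYP-D3(BJ)/def2-SVP, in electronic energy, raises the barrier, counted from the separated molecules, by 5.1 kcal/mol. The second medium comes next. Going from the gas phase to a conductor-like polarizable continuum model of acetonitrile at B3LYP-D3(BJ)/def2-SVP, in electronic energy, raises the barrier, counted from the separated molecules, by 9.5 kcal/mol, and going from the gas phase to the SMD (solvation model based on density) continuum model of acetonitrile at B3LYP-D3(BJ)/def2-SVP, in electronic energy, raises the barrier, counted from the separated molecules, by 9.9 kcal/mol.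

What remains is where the step leads. Beyond the saddle point, the path arrives at a -21.5 kcal/mol reaction energy in electronic energy between the minima at the two ends of the path at ωB97M-V/def2-TZVP//B3LYP-D3(BJ)/def2-SVP in the gas phase. Beside it stands a -18.4 kcal/mol reaction energy in electronic energy between the minima at the two ends of the path at B3LYP-D3(BJ)/def2-SVP in the gas phase. A second way of counting yields a -25.7 kcal/mol reaction energy in electronic energy between the separate, relaxed molecules of the two sides at ωB97M-V/def2-TZVP//B3LYP-D3(BJ)/def2-SVP in the gas phase. The blind forecast of -21.0 kcal/mol for the reaction energy in electronic energy between the separate, relaxed molecules of the two sides at ωB97M-V/def2-TZVP//B3LYP-D3(BJ)/def2-SVP in the gas phase came out 4.7 kcal/mol too high.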